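`FC(F)[CH2:1][OH:6].CC[N:7]=[C:5](C)C>>FC(F)[CH:1]=[O:6].CC[NH:7][CH:5](C)C`

`FC(F)[CH2:1][OH:6].C[C:5](C)=[N:7]c1cc(F)cc(F)c1>>FC(F)[CH:1]=[O:6].C[CH:5](C)[NH:7]c1cc(F)cc(F)c1`

As drawn, from left to right, either reaction is an uncatalysed transfer of two hydrogens from an alcohol to an imine.

The alcohol is the same in both reactions: a primary alcohol in which C1 bears the oxygen O6, the hydrogen H1, one further hydrogen and a difluoromethyl group, while O6 bears the hydrogen H6. The imine carbon is also the same: C5 carries two methyl groups and a double bond to N7. In both the ethyl member and the 3,5-difluorophenyl member, the drawn changes are identical. H1-C5 forms and H6-N7 forms; H1-C1 breaks and O6-H6 breaks. As drawn, C1-O6 rises to a double bond and C5-N7 drops to a single bond.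

The one group that is changed stands on N7. In the ethyl member, N7 is joined to the methylene carbon of an ethyl group. In the 3,5-difluorophenyl member, N7 is joined to a carbon of a six-membered aromatic ring that carries fluorine atoms at both meta positions. The varied group therefore sits directly on a reacting atom, one that gains a bond to H6.

Both reactions give the same aldehyde, in which C1 bears O6, one hydrogen and the difluoromethyl group. Each also gives a secondary amine: N7 bears the former H6, an isopropyl group built on C5 and H1, and the group of its member.

Either member's barrier starts from the separated molecules; no lower barrier is named where the two lie within 1.0 kcal/mol; the numbers compared are barriers at B3LYP-D3(BJ)/def2-SVP in the gas phase; one set of geometries, from B3LYP-D3(BJ)/def2-SVP, serves both kinds of energy, and the harmonic frequencies come from there too; a free energy here means 298.15 K and an ideal gas at 1 atm for every molecule; at the saddle point the two molecules move as one: of two molecules' translation and rotation only one molecule's is left, and the free energy counts that loss where the electronic energy does not.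

In electronic energy the barrier is 13.3 kcal/mol for the ethyl member and 16.8 kcal/mol for the 3,5-difluorophenyl member: the ethyl member has the lower barrier, by 3.5 kcal/mol.

In free energy the calculation gives 26.0 kcal/mol for the ethyl member and 29.9 kcal/mol for the 3,5-difluorophenyl member, a gap of 3.9 kcal/mol with the ethyl member as the lower.

Going from electronic energy to free energy, the barrier of the ethyl member moves by +12.7 kcal/mol, that of the 3,5-difluorophenyl member by +13.1 kcal/mol; the gap between the two, counted as the 3,5-difluorophenyl member's barrier less the ethyl member's, changes from +3.5 kcal/mol to +3.9 kcal/mol, by 0.4 kcal/mol.

With 192 pairs of 189 reactions of this class counted, by size, the median move is 10.4 kcal/mol for a barrier and 0.4 kcal/mol for a gap, and eight gaps of ten move by 1.0 kcal/mol or less; 103 of the pairs have a gap that is called in electronic energy: in free energy the order is kept in 88 of these, turned round in none and too close to call in 15; the class's count takes in this pair too.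

Should a further pair of this class come up, the gap in free energy is usually found within 1.0 kcal/mol of the gap in electronic energy; the barriers themselves move at least twice as far: 10.4 kcal/mol in the median against 0.4 kcal/mol; none of these numbers says how accurate the harmonic treatment is.

With 0.4 kcal/mol, the move of this pair's gap lies within the allowance of 1.0 kcal/mol; the pair's order holds: the ethyl member has the lower barrier in electronic energy and in free energy.

How often such an estimate holds was counted on some computed cases of the class; for further cases it may hold less often.

On the same geometries the more reliable ωB97M-V/def2-TZVP gives electronic barriers of 25.0 kcal/mol for the ethyl member and 29.5 kcal/mol for the 3,5-difluorophenyl member.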